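`O=[C:2]([N:6]=[N+:1]=[N-:3])[C:5]1(c2ccccn2)CC1`

Both molecules have a cyclopropane ring whose carbon C5 is bonded to the carbonyl carbon C2, and C2 carries the azide chain N6, N1, N3. The two differ in the remaining group on C5: a 2-pyridyl ring in `O=[C:2]([N:6]=[N+:1]=[N-:3])[C:5]1(c2ccccn2)CC1` and a methoxymethyl chain in `COC[C:5]1([C:2](=O)[N:6]=[N+:1]=[N-:3])CC1`. In the 2-pyridyl group, the ring carbon bonded to C5 also carries the ring nitrogen. In the methoxymethyl chain, the ether oxygen stands two bonds from C5.

Where does the change sit relative to the reacting atoms? Directly on one of them. C5-N6 forms, C5-C2 breaks and N6-N1 breaks. C2-N6 rises to a double bond, and N1 and N3 leave as dinitrogen. The varied group therefore stands on the atom that moves from C2 to N6.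

What should such a group do to the step? From the structures one would expect C5 to become partly electron-poor on its way across. The forecaster reasoned that a group donating through conjugation should ease this passage. It judged the pyridine ring a weak donor, and it thought that the ring's pi cloud could still overlap at C5. The methoxymethyl chain would offer no conjugation, and its oxygen should pull electron density away from C5. The forecaster expected the 2-pyridyl member to have the lower barrier, and it guessed a figure for the gap.

Energies are given in electronic energy at ωB97M-V/def2-TZVP//B3LYP-D3(BJ)/def2-SVP in the gas phase, unless something else is named, and a barrier is counted from the reactant at its lowest located minimum. On the ordering of the pair, the blind forecast that the 2-pyridyl member would have the lower barrier holds: the barrier in electronic energy above the reactant at its lowest located minimum at ωB97M-V/def2-TZVP//B3LYP-D3(BJ)/def2-SVP in the gas phase for the methoxymethyl member, 32.3 kcal/mol, is higher than that for the 2-pyridyl member, 29.7 kcal/mol. The blind forecast of 1.5 kcal/mol for the gap by which the 2-pyridyl member would lie below the other, both barriers taken in electronic energy above the reactant at its lowest located minimum at ωB97M-V/def2-TZVP//B3LYP-D3(BJ)/def2-SVP in the gas phase, came out 1.1 kcal/mol too small, which counts as a hit.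

How much does the group on C5 shift the barrier? In the calculation, the barrier in electronic energy above the reactant at its lowest located minimum at ωB97M-V/def2-TZVP//B3LYP-D3(BJ)/def2-SVP in the gas phase of the 2-pyridyl member lies 2.6 kcal/mol below that of the methoxymethyl member.

What do the two transition states look like? For these structures, charges are IAO charges and bond orders are Wiberg bond orders in the IAO basis, at B3LYP-D3(BJ)/def2-SVP. Along the path, the transition state is early in both members.

The group stands on C5. The bonds to ask about are the two at C5, each set against N6-N1. Starting from the forming bond, at the transition state of the 2-pyridyl member, C5-N6 is less advanced than N6-N1. Turning to the breaking bond, at the transition state of the 2-pyridyl member, C5-C2 is less advanced than N6-N1. Then, for the forming bond of the methoxymethyl member, N6-N1 is further along than C5-N6 at the transition state of the methoxymethyl member. And for its breaking bond, at the transition state of the methoxymethyl member, N6-N1 is further along than C5-C2.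

How do the two members compare atom by atom? Set side by side, the two members are about the same in the share of its change in bond order that C5-N6 has made, the share of its change in bond order that C5-C2 has made, the share of its change in bond order that N6-N1 has made, the charge on C5, the charge on C2, the charge on N6 and the charge on N1, all at the transition state.

Where does the step end? With dinitrogen and the isocyanate formed, the reaction energy in electronic energy between the separate, relaxed molecules of the two sides at ωB97M-V/def2-TZVP//B3LYP-D3(BJ)/def2-SVP in the gas phase for the methoxymethyl member, -51.2 kcal/mol, and that for the 2-pyridyl member, -51.6 kcal/mol, are about the same.

A second pair of barriers stands beside the first: the barrier in electronic energy above the reactant at its lowest located minimum at B3LYP-D3(BJ)/def2-SVP in the gas phase for the 2-pyridyl member, 38.6 kcal/mol, is lower than that for the methoxymethyl member, 41.2 kcal/mol.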